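`COC(=O)[CH:2]=[N+:4]=[N-:9].c1ccc(C[C:7]#[CH:5])nc1`

I start with the ring of five atoms in which the bonds change: C2, N4, N9, C5 and C7, in `COC(=O)[CH:2]=[N+:4]=[N-:9].c1ccc(C[C:7]#[CH:5])nc1>>COC(=O)[C@@H:2]1[N:4]=[N:9][CH:5]=[C:7]1Cc1ccccn1`. C2 carries the ester group. C7 carries the methylene link to the pyridine ring. C2-C7 is a new bond. N9-C5 is a new bond in the same step. C2-N4 drops to a single bond, and C5-C7 drops from a triple to a double bond. As drawn, from left to right, this step is a 1,3-dipolar cycloaddition of a diazo compound to an alkyne. One saddle point stands on this path. How high is it? Which number do I call the barrier? What does the kind of energy do to that number? What do other levels do, and solvent? Where does the step end?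

I fix my terms now: energies are given in electronic energy at ωB97M-V/def2-TZVP//B3LYP-D3(BJ)/def2-SVP in the gas phase and a barrier is counted from the separated molecules, unless something else is named. Then the saddle point carries a barrier that comes to 19.9 kcal/mol in electronic energy above the separated molecules at ωB97M-V/def2-TZVP//B3LYP-D3(BJ)/def2-SVP in the gas phase. Now I go through the kinds of energy, one at a time. Zero-point energy comes next, with a barrier that comes to 21.1 kcal/mol in electronic energy with zero-point energy above the separated molecules at ωB97M-V/def2-TZVP//B3LYP-D3(BJ)/def2-SVP in the gas phase. Enthalpy gives a barrier that comes to 20.6 kcal/mol in enthalpy above the separated molecules at ωB97M-V/def2-TZVP//B3LYP-D3(BJ)/def2-SVP in the gas phase. The free energy of activation is the difference in Gibbs free energy between the transition state and the separated reactants at a stated temperature and standard state. I reach a barrier that comes to 34.1 kcal/mol in free energy (harmonic, 1 atm) above the separated molecules at ωB97M-V/def2-TZVP//B3LYP-D3(BJ)/def2-SVP in the gas phase. Treating the low modes differently brings me to a barrier that comes to 35.2 kcal/mol in free energy (low modes after Grimme, 1 atm) above the separated molecules at ωB97M-V/def2-TZVP//B3LYP-D3(BJ)/def2-SVP in the gas phase. Changing the standard state brings a barrier that comes to 32.2 kcal/mol in free energy (harmonic, 1 M) above the separated molecules at ωB97M-V/def2-TZVP//B3LYP-D3(BJ)/def2-SVP in the gas phase. With both changes I have a barrier that comes to 33.3 kcal/mol in free energy (low modes after Grimme, 1 M) above the separated molecules at ωB97M-V/def2-TZVP//B3LYP-D3(BJ)/def2-SVP in the gas phase.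

Now I hold the geometries and change the level. One set of structures, the saddle point and the minima on both sides as optimised at B3LYP-D3(BJ)/def2-SVP, gives a barrier in electronic energy above the separated molecules in the gas phase of 13.8 kcal/mol at B3LYP-D3(BJ)/def2-SVP, 17.7 kcal/mol at ωB97X-D/def2-SVP, 22.1 kcal/mol at ωB97X-D/def2-TZVP and 19.9 kcal/mol at ωB97M-V/def2-TZVP. I measure each against the level of the geometry. Going from B3LYP-D3(BJ)/def2-SVP to ωB97X-D/def2-SVP//B3LYP-D3(BJ)/def2-SVP, in electronic energy in the gas phase, raises the barrier, counted from the separated molecules, by 3.9 kcal/mol. Then, going from B3LYP-D3(BJ)/def2-SVP to ωB97X-D/def2-TZVP//B3LYP-D3(BJ)/def2-SVP, in electronic energy in the gas phase, raises the barrier, counted from the separated molecules, by 8.3 kcal/mol.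

Solvent comes last, one shift after another. Going from the gas phase to a conductor-like polarizable continuum model of acetonitrile at B3LYP-D3(BJ)/def2-SVP, in electronic energy, raises the barrier, counted from the separated molecules, by 2.8 kcal/mol. Next, going from the gas phase to the SMD (solvation model based on density) continuum model of acetonitrile at B3LYP-D3(BJ)/def2-SVP, in electronic energy, raises the barrier, counted from the separated molecules, by 2.2 kcal/mol. Then, going from the gas phase to a conductor-like polarizable continuum model of toluene at B3LYP-D3(BJ)/def2-SVP, in electronic energy, raises the barrier, counted from the separated molecules, by 1.6 kcal/mol. Finally, going from the gas phase to the SMD (solvation model based on density) continuum model of toluene at B3LYP-D3(BJ)/def2-SVP, in electronic energy, raises the barrier, counted from the separated molecules, by 1.3 kcal/mol.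

Now the end of the path. The step has a -39.5 kcal/mol reaction energy in electronic energy between the minima at the two ends of the path at B3LYP-D3(BJ)/def2-SVP in the gas phase. It also has a -44.9 kcal/mol reaction energy in electronic energy between the minima at the two ends of the path at ωB97M-V/def2-TZVP//B3LYP-D3(BJ)/def2-SVP in the gas phase.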